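`COC(=O)[C:4]1=[C:2](Cl)[N:10](C)[C:6](=[O:5])[C:1]1=[O:8]>>COC(=O)[C:4](/[C:2](Cl)=[N:10]/C)=[C:1]=[O:8].[C-:6]#[O+:5]`

`COC(=O)[C:4]1=[C:2](C(F)(F)F)[N:10](C)[C:6](=[O:5])[C:1]1=O>>COC(=O)[C:4](/[C:2](C(F)(F)F)=[N:10]/C)=[C:1]=O.[C-:6]#[O+:5]`

The two reactions shown share their class: either one, taken from left to right as drawn, is a loss of carbon monoxide from a pyrrole-2,3-dione to an imidoylketene.

Same in the chloro member and the trifluoromethyl member: the left-hand side is one molecule, a five-membered ring of one nitrogen and four carbons, and the right-hand side is two molecules, an open-chain imidoylketene and carbon monoxide. Going round the ring on the left: N10, C2, C4, C1, C6, back to N10. C4 and C2 share the ring double bond, C4 carries the methyl ester, N10 carries a methyl group, and C1 and C6 are both carbonyl carbons, with O5 on C6.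

Bond changes, the same for both members: N10-C6 breaks and C6-C1 breaks. That opens the ring and leaves C6 and O5 as the carbon monoxide on the right. In the open-chain product, N10-C2 rises to a double bond, C1-C4 rises to a double bond, and C4-C2 drops to a single bond. C6-O5 rises to a triple bond.

The one changed group sits on C2: a chlorine atom in the chloro member, a trifluoromethyl group in the trifluoromethyl member. On the left, C2 is the ring atom between N10 and C4. On the right, it is the carbon of the N10-C2 double bond, joined to C4. So on each side the group stands directly on an atom whose bonds change. It is next to N10, one end of the broken N10-C6, and C6 and C1 lie two bonds from C2 on the left.

Reaction energies are ranked with their signs, the more negative being the lower, and not ranked at 1.0 kcal/mol or less apart; the reaction energies compared are electronic ones, from the single level B3LYP-D3(BJ)/def2-SVP; the structures of reactants and products were optimised once, in the gas phase, and both media use them; right-hand side less left-hand side, taken between the separate, relaxed molecules of the two sides: that is either member's reaction energy.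

Taken in the gas phase, the reaction energy is 32.0 kcal/mol in the chloro member's case and 35.2 kcal/mol in the trifluoromethyl member's, so that the chloro member lies 3.2 kcal/mol lower.

In a conductor-like polarizable continuum model of acetonitrile the chloro member shows a reaction energy of 36.3 kcal/mol, the trifluoromethyl member one of 38.9 kcal/mol, so that the chloro member lies 2.6 kcal/mol lower.

The trifluoromethyl member's reaction energy less the chloro member's equals the energy of an exchange on paper, in which the trifluoromethyl member's reaction runs forwards and the chloro member's backwards.

From the gas phase to the conductor-like model of acetonitrile, +4.3 kcal/mol is the shift of the chloro member's reaction energy and +3.7 kcal/mol that of the trifluoromethyl member's; the difference reads +3.2 kcal/mol in the gas phase and +2.6 kcal/mol in the conductor-like model of acetonitrile and so changes by 0.6 kcal/mol.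

For this class the count runs over 252 pairs, which draw on 158 reactions: a pair's difference changes by a median of 0.7 kcal/mol, against 4.5 kcal/mol for a reaction energy alone, both as sizes; in eight pairs out of ten the change is 1.5 kcal/mol or less; a lower member can be named in the gas phase in 196 pairs: in the conductor-like model of acetonitrile the same member is lower in 174, the other in 2, and the call is too close in 20; this pair is one of the pairs counted for the class.

For a pair of the class that was not counted, estimate the difference in the conductor-like model of acetonitrile by the one in the gas phase; eight times out of ten the two lie within 1.5 kcal/mol; in 174 of the 196 ranked pairs the lower member stays the same; for a single reaction energy the median shift is 4.5 kcal/mol: at least twice a difference's 0.7 kcal/mol; the 1.5 kcal/mol reflects how the differences scatter, not how accurate the continuum model is.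

Held against that rule, this pair's difference changes by 0.6 kcal/mol, within the rule's 1.5 kcal/mol; in the gas phase as in the conductor-like model of acetonitrile, the lower reaction energy belongs to the chloro member.

How often such an estimate holds was counted on some computed cases of the class; for further cases it may hold less often.

On the same geometries the more reliable ωB97M-V/def2-TZVP gives gas-phase reaction energies of +24.3 kcal/mol for the chloro member and +24.4 kcal/mol for the trifluoromethyl member. By those values the two reaction energies are too close to rank. In acetonitrile, by the same solvent shifts as above, they become +28.6 kcal/mol for the chloro member and +28.1 kcal/mol for the trifluoromethyl member, so there the two reaction energies are too close to rank.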